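To the forecaster, the first thought on seeing `[NH2:4][c:1]1[c:3]([OH:6])ccn1N` beside `[H]/N=C1\C(=O)C=CN1N` and `[H][H]` was that the two hydrogens would leave in a single cyclic event. The forecaster pictured a pericyclic dehydrogenation in which the electrons left by the departing hydrogens would collapse into the two new double bonds of the product.

The drawn structures set the frame. In the reactant, N4 sits on C1 and carries H4, and O6 sits on the neighbouring ring carbon C3 and carries H6. Between reactant and products, N4-H4 breaks, O6-H6 breaks, and H6-H4 forms. In the drawing of the product, C1-N4 rises to a double bond and C3-O6 rises to a double bond. The reacting atoms H4, N4, C1, C3, O6 and H6 close a ring of six at the transition state.

The forecaster reasoned that a cyclic loss of dihydrogen of this kind should be costly, because the new bond between the hydrogens would still be weak while two strong bonds to hydrogen would already be stretched. It reasoned further that the lone pairs on oxygen and nitrogen would help somewhat, so that the barrier should stay below that of an all-carbon analogue. For the geometry, the forecaster expected the distance between the two hydrogens to be that of dihydrogen with some lengthening, and it expected the oxygen-hydrogen bond to be clearly stretched. As to the character of the saddle point, the forecaster guessed that it would be central.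

Now the calculation, geometry before energy. The saddle point has H6-H4 at 0.99 Å and N4-H4 at 1.54 Å and O6-H6 at 1.31 Å at the transition state. For the electronic picture, bond orders are Wiberg bond orders in the IAO basis and charges are IAO charges, at B3LYP-D3(BJ)/def2-SVP on the data set's geometries. The three bonds to hydrogen appear as H6-H4 with a bond order of 0.45 at the transition state, N4-H4 with a bond order of 0.37 and O6-H6 with a bond order of 0.41. On the two breaking bonds: the bond order of N4-H4 at the transition state, 0.37, and that of O6-H6, 0.41, are about the same. The heavy-atom frame shows C1-N4 with a bond order of 1.45 at the transition state, C3-O6 with a bond order of 1.35 and C1-C3 with a bond order of 1.15. On how far the changes have come: the three forming and breaking bonds have made 52% of their change in bond order on average. The calculation also gives a synchronicity of 0.93 at the transition state. The two hydrogens differ in charge: the calculation gives H4 with a charge of -0.03 e at the transition state and H6 with a charge of 0.14 e.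

The question of height needs a convention: energies are given in electronic energy at B3LYP-D3/TZVP in the gas phase, unless something else is named, and a barrier is counted from the reactant as the data set optimised it on its own. The energies are the RGD1 data set's own, at B3LYP-D3/TZVP; the set assigned the saddle point to this reaction with a trained classifier and reports no path followed from it at a DFT level; bond orders and charges are ours, at B3LYP-D3(BJ)/def2-SVP on the data set's geometries. For the forward step the calculation gives a barrier of 62.7 kcal/mol in electronic energy at B3LYP-D3/TZVP in the gas phase (above the reactant as the data set optimised it on its own). The balance between the two sides comes out as a reaction energy of 17.0 kcal/mol in electronic energy at B3LYP-D3/TZVP in the gas phase (between the molecules of the two sides, each as the data set optimised it on its own). For the back reaction, the addition of dihydrogen to the imino ketone, the calculation gives a 45.8 kcal/mol reverse barrier in electronic energy at B3LYP-D3/TZVP in the gas phase (above the separate products, each as the data set optimised it on its own).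

The verdicts can be taken item by item. On the forming bond: the blind forecast of 1.00 Å for H6-H4 at the transition state came out 0.01 Å too long, which counts as a hit. On the bond from oxygen to hydrogen: the forecast of 1.35 Å for O6-H6 came out 0.04 Å too long, which counts as a hit. On the character of the saddle point: the blind forecast that the transition state would be central holds: the saddle point is central. On the height: the blind forecast of 52.0 kcal/mol for the barrier in electronic energy at B3LYP-D3/TZVP in the gas phase (above the reactant as the data set optimised it on its own) came out 10.7 kcal/mol too low.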